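`[CuH:1]<-1(<-[CH:4](=[CH2:3]1)[C@@H](N)CCC(N1CCC(C(=O)OC)CC1)=O)<-[C]1N(c2c(C)cc(C)cc2C)CCN1c1c(cc(cc1C)C)C`

The organic partner is a terminal alkene, C3-C4, held side-on on Cu1; C4 bears a stereocentre that carries an amino group and a chain ending in the amide of a saturated nitrogen ring with a methyl ester on it. The step runs as follows: `[CuH:1]<-1(<-[CH:4](=[CH2:3]1)[C@@H](N)CCC(N1CCC(C(=O)OC)CC1)=O)<-[C]1N(c2c(C)cc(C)cc2C)CCN1c1c(cc(cc1C)C)C>>[Cu:1]([CH2:3][CH2:4][C@@H](N)CCC(=O)N1CCC(C(OC)=O)CC1)<-[C]1N(c2c(cc(C)cc2C)C)CCN1c1c(C)cc(C)cc1C`. An arrow marks a ligand atom that lends electrons to the metal, and arrows from neighbouring carbons stand together for one side-on hold. The ligands of Cu1 at the start include a dimesityl imidazolidinylidene carbene. Besides the alkene and the carbene, Cu1 holds the hydrogen H1 as a hydride. The drawing shows an insertion of an alkene into a copper-hydrogen bond that leaves copper on the end carbon. In the drawing C4-H1 forms while Cu1-H1 and Cu1-C4 break. At the finish C3 is a methylene carbon bonded to Cu1, and the amino group, the amide and the ester appear unchanged. What the drawing leaves open can be put as questions. Which way does the hydrogen add across the alkene? The direction of addition was fixed by the drawing and not chosen by the calculation, and the direction that puts Cu1 on C4 is not covered here. Do the ester or the amide compete with the alkene? No other reactive group of the molecule was examined. Which spin state applies? All three points were treated with paired spins, as a singlet. The neural network potential OrbMol v2 yielded coordinates and energies; the potential was trained to reproduce ωB97M-V/def2-TZVPD, and a small network, taught at that level on copper hydride insertions that leave copper on the inner carbon and on like steps at other metals, but on none that leave copper on the end carbon, corrected both geometries and energies. The account of the shape begins with the bonds at the metal. At the outset Cu1-H1 is 1.56 Å, at the top 1.61 Å. At the outset Cu1-C4 is 2.03 Å, at the top 2.01 Å. The bond between the alkene carbons comes next. C4-C3 runs from 1.38 Å at the outset to 1.45 Å at the top. The new bond to the moving hydrogen completes the picture. At the top C4-H1 measures 1.61 Å. No bond lengths are given for the end, as too few were checked. The zero is the starting minimum, in gas-phase electronic energy. The path from the first minimum to the second crosses a saddle point 12.0 kcal/mol above the start. The path began from a single starting conformer. The second minimum sits 18.1 kcal/mol below the first, which gives a return barrier of 30.1 kcal/mol. Electronic energies contain no zero-point energy, and a hydrogen moves in this step.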